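`[CH:9]#[N+:6][CH2-:4].C/[CH:3]=[CH:5]/C1CCC1`

The alkene carries a methyl group on C3 and a cyclobutyl group on C5, trans across the double bond. The other partner is a chain of three atoms: C9 bears one hydrogen and is triple-bonded to N6, which has a formal positive charge, and N6 is joined to C4, a methylene end with a formal negative charge. The reaction as drawn is `[CH:9]#[N+:6][CH2-:4].C/[CH:3]=[CH:5]/C1CCC1>>C[C@@H:3]1[CH2:4][N:6]=[CH:9][C@H:5]1C1CCC1`. As drawn, from left to right, this step is a 1,3-dipolar cycloaddition of a nitrile ylide to an alkene. Two bonds form, C9-C5 and C4-C3, while C5-C3 drops to a single bond and C9-N6 drops to a double bond. The product is a five-membered ring with one nitrogen, and the methyl and cyclobutyl groups stay on neighbouring ring carbons.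

From these structures the forecaster judged the dipole to be very reactive toward simple alkenes, with a small orbital gap. It reasoned that the alkyl group on each alkene carbon would put the barrier above that of an unsubstituted alkene. The forecaster argued that weak pi bonds would be traded for two carbon-carbon sigma bonds and a stable cyclic imine. It expected that trade to release energy.

How high is the climb? Unless the sentence names something else, read every energy as electronic energy at ωB97M-V/def2-TZVP on geometries from B3LYP-D3(BJ)/def2-SVP in the gas phase and every barrier as measured from the separated molecules. The calculation arrives at a barrier that comes to 9.2 kcal/mol above the separated molecules, in electronic energy at ωB97M-V/def2-TZVP//B3LYP-D3(BJ)/def2-SVP in the gas phase. As for the barrier, the blind forecast of 11.0 kcal/mol for the barrier in electronic energy above the separated molecules at ωB97M-V/def2-TZVP//B3LYP-D3(BJ)/def2-SVP in the gas phase was 1.8 kcal/mol too high, which counts as a hit.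

Zero-point energy brings a barrier that comes to 10.6 kcal/mol above the separated molecules, in electronic energy with zero-point energy at ωB97M-V/def2-TZVP//B3LYP-D3(BJ)/def2-SVP in the gas phase. Enthalpy shows a barrier that comes to 9.9 kcal/mol above the separated molecules, in enthalpy at ωB97M-V/def2-TZVP//B3LYP-D3(BJ)/def2-SVP in the gas phase. Free energy comes next, with a barrier that comes to 22.4 kcal/mol above the separated molecules, in free energy (harmonic, 1 atm) at ωB97M-V/def2-TZVP//B3LYP-D3(BJ)/def2-SVP in the gas phase. The treatment of low modes makes it a barrier that comes to 22.8 kcal/mol above the separated molecules, in free energy (low modes after Grimme, 1 atm) at ωB97M-V/def2-TZVP//B3LYP-D3(BJ)/def2-SVP in the gas phase. The standard state of a free energy for dissolved molecules is the molar reference concentration, in place of a reference pressure. On that footing the count stands at a barrier that comes to 20.5 kcal/mol above the separated molecules, in free energy (harmonic, 1 M) at ωB97M-V/def2-TZVP//B3LYP-D3(BJ)/def2-SVP in the gas phase. The low-mode treatment on that footing arrives at a barrier that comes to 20.9 kcal/mol above the separated molecules, in free energy (low modes after Grimme, 1 M) at ωB97M-V/def2-TZVP//B3LYP-D3(BJ)/def2-SVP in the gas phase.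

All of these start from the separated molecules. The two partners can also be counted from the complex they form. From that complex the step shows a barrier that comes to 12.8 kcal/mol above the complex of the two partners, in electronic energy at ωB97M-V/def2-TZVP//B3LYP-D3(BJ)/def2-SVP in the gas phase. Beside it stands a barrier that comes to 17.0 kcal/mol above the complex of the two partners, in free energy (harmonic, 1 M) at ωB97M-V/def2-TZVP//B3LYP-D3(BJ)/def2-SVP in the gas phase. How far apart do the two zeros lie? Counted from the complex of the two partners the barrier in electronic energy at B3LYP-D3(BJ)/def2-SVP in the gas phase is 4.7 kcal/mol higher than counted from the separated molecules. One caution: in a basis of this size each partner borrows the other's basis functions once the two are close, which lowers the complex and the transition state by a few kcal/mol against the separated molecules (basis-set superposition).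

Where the step leads is the last question. The path ends with a reaction energy of -71.7 kcal/mol between the minima at the two ends of the path, in electronic energy at ωB97M-V/def2-TZVP//B3LYP-D3(BJ)/def2-SVP in the gas phase. A second value for that span is a reaction energy of -63.9 kcal/mol between the minima at the two ends of the path, in electronic energy at B3LYP-D3(BJ)/def2-SVP in the gas phase. The separate molecules show a reaction energy of -75.2 kcal/mol between the separate, relaxed molecules of the two sides, in electronic energy at ωB97M-V/def2-TZVP//B3LYP-D3(BJ)/def2-SVP in the gas phase. The blind forecast of -62.0 kcal/mol for the reaction energy in electronic energy between the separate, relaxed molecules of the two sides at ωB97M-V/def2-TZVP//B3LYP-D3(BJ)/def2-SVP in the gas phase was 13.2 kcal/mol too high.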